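`CC(C)OC[C:1]#[CH:8].C[BH:3]C`

Look first at what sits on the reacting atoms. The alkyne carbon C8 carries only a hydrogen. C1 carries a methylene group, and that group leads to an ether oxygen with an isopropyl group on it. The boron B3 carries two methyl groups and the hydrogen H3. The reaction as drawn is `CC(C)OC[C:1]#[CH:8].C[BH:3]C>>CC(C)OC/[CH:1]=[CH:8]/[B:3](C)C`. The step drawn here, read from left to right, is a hydroboration of an alkyne by a free monomeric borane, boron and hydrogen adding to one side over four centres. C8-B3 forms, C1-H3 forms and B3-H3 breaks. In the product boron stands on C8 and the hydrogen on C1.

What should a chemist make of that from the structures alone? The forecaster reasoned that boron with its empty orbital should take up the alkyne pi bond readily. It expected a small extra cost from the two methyl groups on boron. It thought an alkyne a poorer donor than an alkene. The forecaster expected a low barrier on these grounds all the same. It expected the step to run strongly downhill too. It reasoned that trading the weak B3-H3 bond and one alkyne pi bond for a strong C1-H3 bond and the C8-B3 bond would pay for that.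

Barriers are counted from the separated molecules; unless something else is named they are given in electronic energy, in the gas phase, at ωB97M-V/def2-TZVP//B3LYP-D3(BJ)/def2-SVP. The calculation puts the step at a barrier in electronic energy above the separated molecules at ωB97M-V/def2-TZVP//B3LYP-D3(BJ)/def2-SVP in the gas phase that comes to 1.8 kcal/mol. On the height of the climb, the blind forecast of 7.0 kcal/mol for the barrier in electronic energy above the separated molecules at ωB97M-V/def2-TZVP//B3LYP-D3(BJ)/def2-SVP in the gas phase lies 5.2 kcal/mol over the calculated value. Another place to start counting gives a barrier in electronic energy above the complex of the two partners at ωB97M-V/def2-TZVP//B3LYP-D3(BJ)/def2-SVP in the gas phase that comes to 5.4 kcal/mol.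

Now back to the separated molecules, going through the kinds of energy one at a time. With zero-point energy included, the step shows a barrier in electronic energy with zero-point energy above the separated molecules at ωB97M-V/def2-TZVP//B3LYP-D3(BJ)/def2-SVP in the gas phase that comes to 3.7 kcal/mol. Enthalpy comes next, with a barrier in enthalpy above the separated molecules at ωB97M-V/def2-TZVP//B3LYP-D3(BJ)/def2-SVP in the gas phase that comes to 2.8 kcal/mol. Then comes free energy, with a barrier in free energy (harmonic, 1 atm) above the separated molecules at ωB97M-V/def2-TZVP//B3LYP-D3(BJ)/def2-SVP in the gas phase that comes to 16.0 kcal/mol. The low modes follow, and they give a barrier in free energy (low modes after Grimme, 1 atm) above the separated molecules at ωB97M-V/def2-TZVP//B3LYP-D3(BJ)/def2-SVP in the gas phase that comes to 16.5 kcal/mol.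

The standard state of a free energy for dissolved molecules is the reference concentration for every species, set in moles per litre in place of a gas pressure. On that molar scale the harmonic treatment gives a barrier in free energy (harmonic, 1 M) above the separated molecules at ωB97M-V/def2-TZVP//B3LYP-D3(BJ)/def2-SVP in the gas phase that comes to 14.1 kcal/mol. The low-mode treatment gives a barrier in free energy (low modes after Grimme, 1 M) above the separated molecules at ωB97M-V/def2-TZVP//B3LYP-D3(BJ)/def2-SVP in the gas phase that comes to 14.6 kcal/mol.

Now to where the step leads. The step has a reaction energy of -52.2 kcal/mol in electronic energy between the separate, relaxed molecules of the two sides at ωB97M-V/def2-TZVP//B3LYP-D3(BJ)/def2-SVP in the gas phase. The blind forecast of -40.0 kcal/mol for the reaction energy in electronic energy between the separate, relaxed molecules of the two sides at ωB97M-V/def2-TZVP//B3LYP-D3(BJ)/def2-SVP in the gas phase lies 12.2 kcal/mol over the calculated value. The path has a reaction energy of -48.1 kcal/mol in electronic energy between the minima at the two ends of the path at ωB97M-V/def2-TZVP//B3LYP-D3(BJ)/def2-SVP in the gas phase. The geometry level shows a reaction energy of -51.3 kcal/mol in electronic energy between the minima at the two ends of the path at B3LYP-D3(BJ)/def2-SVP in the gas phase.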